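I look at the drawing first: `[N-:8]=[N+:2]=[O:1].C/[CH:6]=[CH:7]\C1CCC1>>C[C@H:6]1[O:1][N:2]=[N:8][C@H:7]1C1CCC1`. A methyl group sits on C6. A cyclobutyl group sits on C7. Each of these two carbons also carries one hydrogen, and the two groups stand cis across the double bond. The other molecule is a chain of three atoms. N8 is one end and bears the formal minus charge. N2 is the centre and bears the formal plus charge. O1 is the other end. Two bonds form: O1-C6 and N8-C7. C6-C7 drops to a single bond. O1-N2 drops to a single bond. The product is a ring of five atoms: O1, N2, N8, C7 and C6. As drawn, from left to right, this step is a 1,3-dipolar cycloaddition of nitrous oxide to an alkene.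

I take the blind forecast next, made from the structures alone. The forecaster judged the dipole to be a very poor one. It reasoned that a stable triatomic with two electronegative ends would give up its bonding reluctantly. The forecaster thought the two alkyl groups would raise the filled orbital of the alkene. The forecaster expected the cis pair to cost some torsional energy. It judged that these two small nudges would leave the barrier close to the region of this dipole with simple alkenes. The forecaster reasoned that the nitrogen-oxygen and nitrogen-carbon bonds of the product would be weak next to the pi bonds lost. It thought the dipole would surrender stabilisation of its own. It concluded that the reaction would run only moderately downhill.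

Now I commit to numbers. Energies are given in electronic energy at ωB97M-V/def2-TZVP//B3LYP-D3(BJ)/def2-SVP in the gas phase and a barrier is counted from the separated molecules, unless something else is named. The reacting atoms reach the saddle point over a barrier that comes to 27.5 kcal/mol in electronic energy above the separated molecules at ωB97M-V/def2-TZVP//B3LYP-D3(BJ)/def2-SVP in the gas phase. The blind forecast of 29.0 kcal/mol for the barrier in electronic energy above the separated molecules at ωB97M-V/def2-TZVP//B3LYP-D3(BJ)/def2-SVP in the gas phase turned out 1.5 kcal/mol too high, which counts as a hit.

I keep the geometries and change the level. The barrier in electronic energy above the separated molecules in the gas phase, always with the saddle point and the minima on both sides as optimised at B3LYP-D3(BJ)/def2-SVP, comes to 22.2 kcal/mol at B3LYP-D3(BJ)/def2-SVP, 25.7 kcal/mol at B3LYP/6-31G(d), 30.4 kcal/mol at M06-2X/def2-TZVP, 22.9 kcal/mol at PBE0-D3(BJ)/def2-SVP and 27.5 kcal/mol at ωB97M-V/def2-TZVP. I take the shifts in turn. With B3LYP-D3(BJ)/def2-SVP as the reference, B3LYP/6-31G(d)//B3LYP-D3(BJ)/def2-SVP gives a barrier, counted from the separated molecules, that is 3.5 kcal/mol higher, in electronic energy in the gas phase. Next, with B3LYP-D3(BJ)/def2-SVP as the reference, M06-2X/def2-TZVP//B3LYP-D3(BJ)/def2-SVP gives a barrier, counted from the separated molecules, that is 8.2 kcal/mol higher, in electronic energy in the gas phase. Then with B3LYP-D3(BJ)/def2-SVP as the reference, PBE0-D3(BJ)/def2-SVP//B3LYP-D3(BJ)/def2-SVP moves the barrier, counted from the separated molecules, by no more than 0.7 kcal/mol, in electronic energy in the gas phase: the two values count as about the same.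

I turn to where the step leads. The step has a reaction energy that comes to -14.5 kcal/mol in electronic energy between the separate, relaxed molecules of the two sides at ωB97M-V/def2-TZVP//B3LYP-D3(BJ)/def2-SVP in the gas phase. The blind forecast of -18.0 kcal/mol for the reaction energy in electronic energy between the separate, relaxed molecules of the two sides at ωB97M-V/def2-TZVP//B3LYP-D3(BJ)/def2-SVP in the gas phase turned out 3.5 kcal/mol too low. The path shows a reaction energy that comes to -11.5 kcal/mol in electronic energy between the minima at the two ends of the path at ωB97M-V/def2-TZVP//B3LYP-D3(BJ)/def2-SVP in the gas phase. The calculation adds a reaction energy that comes to -5.1 kcal/mol in electronic energy between the minima at the two ends of the path at B3LYP-D3(BJ)/def2-SVP in the gas phase.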